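Notes to self on the carboxyl shift in the pyrazoline `C[C:5]1=[N:1][NH:2][C:4](C)([C:7](=O)O)C1`, read off the drawing to begin with. The ring has five members. C4 is a saturated ring carbon that carries a methyl group, the carboxyl carbon C7 and the ring nitrogen N2, which bears a hydrogen. C5 carries a methyl group too and is drawn with a double bond to N1. N1 and N2 are bonded to each other, and a methylene group joins C4 and C5 on the other side of the ring. So C4 and C5 are not neighbours.

The whole step with labels is `C[C:5]1=[N:1][NH:2][C:4](C)([C:7](=O)O)C1>>C[C@:5]1([C:7](=O)O)C[C-:4](C)[NH+:2]=[N:1]1`. C7-C5 forms and C4-C7 breaks, which moves the acid group across the ring. The product `C[C-:4]1C[C@:5](C)([C:7](=O)O)[N:1]=[NH+:2]1` is drawn with a negative formal charge on C4 and a positive one on N2. The reacting atoms make a ring of four atoms at the transition state.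

Now the view of someone who sees only the structures. The forecaster reasoned that the carboxyl carbon has no orbital suited to bridging two distant centres (probably a mistake, since the carbonyl π* orbital can help that carbon bridge). It reasoned that the breaking bond would therefore go ahead and the forming bond would come after. The forecaster judged the charge-separated product to be a poor destination in the gas phase, so the transition state should look like the product and lie late. The forecaster pictured one saddle but two recognisable stages, in which the old bond would loosen and the carboxyl carbon would then swing over. The forecaster argued that cutting a carbon-carbon single bond would find little compensation on the way, so the barrier was expected to be high.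

Conventions before any number: energies are given in electronic energy at B3LYP-D3(BJ)/def2-SVP in the gas phase, unless something else is named, and a barrier is counted from the minimum at the reactant end of the path. Also, bond orders are Wiberg bond orders in the IAO basis and charges are IAO charges.

Along the path, the thing to watch is C7 and its two partners, C4 and C5. Near the middle of the stretch the calculation finds that at 51% of the stretch of the path in which the bonds change the electronic energy at B3LYP-D3(BJ)/def2-SVP in the gas phase is 50.3 kcal/mol above the minimum at the reactant end of the path, with C7-C5 at 2.03 Å (bond order 0.38), C4-C7 at 2.10 Å (0.43). Where is the top? The calculation gives that the transition state lies at 57% of the stretch of the path in which the bonds change. On the position: the blind forecast that the transition state would be late does not hold: judged by how far the bond changes have come, the transition state is central.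

Next, look at the same two distances past the top, on the product side. There, at 76% of the stretch of the path in which the bonds change the electronic energy at B3LYP-D3(BJ)/def2-SVP in the gas phase is 45.4 kcal/mol above the minimum at the reactant end of the path, with C7-C5 at 1.76 Å (bond order 0.72), C4-C7 at 2.34 Å (0.14).

Which of the two bonds goes ahead of the other? The calculation gives that C4-C7 is half changed at 48% of the stretch of the path in which the bonds change, and C7-C5 is half changed at 56% of that stretch. On the sequence: the blind forecast that C4-C7 would change before C7-C5 along the path has the numbers leaning in its favour: they put C4-C7 ahead, though not by enough on every measure for a firm call. On the shape of the path: the forecast that the path would run in two stages does not hold: the path has a single stage.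

How high is the climb? The calculation gives a barrier of 50.9 kcal/mol in electronic energy above the minimum at the reactant end of the path at B3LYP-D3(BJ)/def2-SVP in the gas phase. A single point on the same geometry gives a barrier of 53.6 kcal/mol in electronic energy above the minimum at the reactant end of the path at ωB97M-V/def2-TZVP//B3LYP-D3(BJ)/def2-SVP in the gas phase. On the height: the blind forecast of 52.0 kcal/mol for the barrier in electronic energy above the minimum at the reactant end of the path at B3LYP-D3(BJ)/def2-SVP in the gas phase came out 1.1 kcal/mol too high, which counts as a hit.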